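How high is the barrier for losing carbon monoxide from this molecule, and how far does that number differ from level to level?

Let us start with the drawing and take our time over it. The step is `[H]/N=[C:6](/C)[C:7](=[O:1])[C:8](=C)C>>[O+:1]#[C-:7].[H]/N=[C:6](/C)[C:8](=C)C`. The atom that leaves is C7, the carbonyl carbon, which carries O1 and is bonded to both C6 and C8. C6 bears a methyl group and a double bond to a nitrogen that carries a hydrogen. C8 bears a methyl group and a double bond to a methylene end. Now compare the two sides of the arrow and count the changes. C7-C6 breaks, C7-C8 breaks, and a new bond C6-C8 forms, joining the two carbons that flanked the carbonyl. C7 leaves with O1 as carbon monoxide, drawn with a triple bond between them. The methyl groups, the nitrogen and the methylene end stay on their carbons.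

At the saddle point, C6, C7 and C8 form a ring of three atoms, and C7-O1 lies outside it. That saddle point and the minima on both sides were optimised at B3LYP-D3(BJ)/def2-SVP, and every other level here is a single point on those geometries. Three questions are open. How high is the barrier at the level of the geometry? What do the other levels give for this saddle point? And what happens to the energy between the two ends of the path?

What follows is electronic energy at B3LYP-D3(BJ)/def2-SVP in the gas phase wherever nothing else is named, with each barrier counted from the minimum at the reactant end of the path. For the loss of carbon monoxide, the calculation gives a 75.5 kcal/mol barrier in electronic energy above the minimum at the reactant end of the path at B3LYP-D3(BJ)/def2-SVP in the gas phase. The next single point brings a 74.9 kcal/mol barrier in electronic energy above the minimum at the reactant end of the path at M06-2X/def2-TZVP//B3LYP-D3(BJ)/def2-SVP in the gas phase. The remaining single point shows a 76.5 kcal/mol barrier in electronic energy above the minimum at the reactant end of the path at ωB97M-V/def2-TZVP//B3LYP-D3(BJ)/def2-SVP in the gas phase.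

Now look at the far end of the path, where carbon monoxide has gone and `[H]/N=C(/C)C(=C)C` remains. For this pair of products, the optimised structures have a reaction energy in electronic energy between the minima at the two ends of the path at B3LYP-D3(BJ)/def2-SVP in the gas phase that comes to 5.6 kcal/mol. Next stands a reaction energy in electronic energy between the minima at the two ends of the path at M06-2X/def2-TZVP//B3LYP-D3(BJ)/def2-SVP in the gas phase that comes to -1.4 kcal/mol. Then comes a reaction energy in electronic energy between the minima at the two ends of the path at ωB97M-V/def2-TZVP//B3LYP-D3(BJ)/def2-SVP in the gas phase that comes to -1.5 kcal/mol.

One thing remains to ask: how far does the barrier shift from the geometry's own level? In electronic energy in the gas phase, the change from B3LYP-D3(BJ)/def2-SVP to M06-2X/def2-TZVP//B3LYP-D3(BJ)/def2-SVP moves the barrier, counted from the minimum at the reactant end of the path, by 0.6 kcal/mol, which counts as about the same.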